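Student: What does it do to the barrier of this ring closure when the hydrogen on the carbonyl carbon is swapped for an amino group?

Tutor: Start with what the drawings show. The enamine `C/[CH:2]=[CH:8]\N` is the same in both reactions. Its C2 carries a methyl group, and its C8 carries an amino group. The other partner is `[O:5]=[CH:3]O` in the hydrogen member and `N[C:3](=[O:5])O` in the amino member. In both, C3 bears a hydroxyl group and is doubly bonded to O5. The group that varies sits directly on C3, an atom that takes on a new bond. Written out for the hydrogen member, the reaction is `O[CH:3]=[O:5].C/[CH:2]=[CH:8]\N>>C[C@H:2]1[C@@H:3](O)[O:5][C@H:8]1N`. C2-C3 forms, C8-O5 forms, and the four reacting atoms end up as a ring with one oxygen in it.

From the structures alone, the forecaster reasoned that C2 would attack C3 and that everything would hinge on how readily C3 accepts that bond. It reasoned that an amino group on C3 would feed its lone pair into the carbonyl group and would take away positive character from C3. The forecaster thought this donation would also settle the starting acid at an energy from which the climb should be greater. It also expected a cost for turning C3 into a carbon with four substituents inside a small ring. The hydrogen member was therefore expected to react with the easier climb, by a clear margin.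

Now for the energies: energies are given in electronic energy at ωB97M-V/def2-TZVP//B3LYP-D3(BJ)/def2-SVP in the gas phase, unless something else is named, and a barrier is counted from the complex of the two partners. On the two barriers, the blind forecast that the hydrogen member would have the lower barrier holds: the barrier in electronic energy above the complex of the two partners at ωB97M-V/def2-TZVP//B3LYP-D3(BJ)/def2-SVP in the gas phase for the hydrogen member, 39.7 kcal/mol, is lower than that for the amino member, 49.6 kcal/mol. On the size of the difference, the blind forecast of 7.0 kcal/mol for the gap by which the hydrogen member would lie below the other, both barriers taken in electronic energy above the complex of the two partners at ωB97M-V/def2-TZVP//B3LYP-D3(BJ)/def2-SVP in the gas phase, came out 2.9 kcal/mol too small. Put as one step from member to member, the barrier in electronic energy above the complex of the two partners at ωB97M-V/def2-TZVP//B3LYP-D3(BJ)/def2-SVP in the gas phase of the amino member lies 9.9 kcal/mol above that of the hydrogen member.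

Next look at each transition state, where the charges are IAO charges and the bond orders are of Wiberg's kind, in the IAO basis, at B3LYP-D3(BJ)/def2-SVP. The varied group stands on C3. C2-C3 is the bond to ask about: at the transition state of the hydrogen member, C2-C3 is further along than C8-O5, and C2-C3 is further along than C8-O5 at the transition state of the amino member. For the ring-closing bond to oxygen, C8-O5 stands at 21% of its change in bond order at the transition state of the hydrogen member, while C8-O5 stands at 16% of its change in bond order at the transition state of the amino member. On the atom that carries the varied group, the charge on C3 at the transition state of the hydrogen member, 0.35 e, is more negative than that at the transition state of the amino member, 0.54 e. The forecaster's expectation that the amino group would take away positive character from C3 does not hold for these transition-state charges. Elsewhere, the two members are about the same in the share of its change in bond order that C2-C3 has made, the charge on C2 and the charge on C8, all at the transition state. As for the place along the path, the transition state is central in both members. At the end of the step, the reaction energy in electronic energy between the minima at the two ends of the path at ωB97M-V/def2-TZVP//B3LYP-D3(BJ)/def2-SVP in the gas phase for the hydrogen member, 5.7 kcal/mol, is lower than that for the amino member, 20.3 kcal/mol.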